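`CC[C:7](=O)[N:8](C)/[CH:1]=[N:4]/c1ccc(Br)cc1`

The bonds to watch are C7-N4, which has to form, and C7-N8, which has to break, in `CC[C:7](=O)[N:8](C)/[CH:1]=[N:4]/c1ccc(Br)cc1>>CC[C:7](=O)[N:4](c1ccc(Br)cc1)/[CH:1]=[N:8]/C`. As drawn, from left to right, this step is a 1,3-shift of an acyl group between the two nitrogens of an amidine. In the starting material the propanoyl group sits on N8, which also bears a methyl group, while N4 bears the para-bromophenyl ring. In the product the propanoyl group stands on N4, next to that ring, and N8 keeps its methyl group. C1 stays between the two nitrogens. N8-C1 rises to a double bond, and C1-N4 drops to a single bond.

Moving an acyl group like this leaves me with plain questions. How high is the saddle point between these two ends? Does that height change when the bare electronic energy gives way to the quantities a chemist works with? And from which point is it counted?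

For the climb, one convention comes in: unless something else is named, barriers are counted from the reactant at its lowest located minimum and given in electronic energy, in the gas phase, at ωB97M-V/def2-TZVP//B3LYP-D3(BJ)/def2-SVP. On that footing the saddle point sits at a barrier that comes to 39.1 kcal/mol in electronic energy above the reactant at its lowest located minimum at ωB97M-V/def2-TZVP//B3LYP-D3(BJ)/def2-SVP in the gas phase.

Now the kinds of energy, one at a time. Zero-point energy is the vibrational energy that a molecule keeps even at absolute zero. Including it, the calculation arrives at a barrier that comes to 37.0 kcal/mol in electronic energy with zero-point energy above the reactant at its lowest located minimum at ωB97M-V/def2-TZVP//B3LYP-D3(BJ)/def2-SVP in the gas phase. For the shift itself, at B3LYP-D3(BJ)/def2-SVP in the gas phase, electronic energy with zero-point energy in place of electronic energy lowers the barrier, counted from the reactant at its lowest located minimum, by 2.1 kcal/mol. Enthalpy comes next, with a barrier that comes to 37.0 kcal/mol in enthalpy above the reactant at its lowest located minimum at ωB97M-V/def2-TZVP//B3LYP-D3(BJ)/def2-SVP in the gas phase. The step to free energy brings a barrier that comes to 37.0 kcal/mol in free energy (harmonic, 1 atm) above the reactant at its lowest located minimum at ωB97M-V/def2-TZVP//B3LYP-D3(BJ)/def2-SVP in the gas phase. Treating the low modes differently gives a barrier that comes to 37.0 kcal/mol in free energy (low modes after Grimme, 1 atm) above the reactant at its lowest located minimum at ωB97M-V/def2-TZVP//B3LYP-D3(BJ)/def2-SVP in the gas phase. Then there is the standard state, where the harmonic treatment shows a barrier that comes to 37.0 kcal/mol in free energy (harmonic, 1 M) above the reactant at its lowest located minimum at ωB97M-V/def2-TZVP//B3LYP-D3(BJ)/def2-SVP in the gas phase. With the Grimme treatment of the low modes, the same change of standard state gives a barrier that comes to 37.0 kcal/mol in free energy (low modes after Grimme, 1 M) above the reactant at its lowest located minimum at ωB97M-V/def2-TZVP//B3LYP-D3(BJ)/def2-SVP in the gas phase.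

Next, the starting point of the count. One molecule rearranges here, so there are no separate partners to count from. The path does have a minimum of its own at its reactant end, and from there the calculation reports a barrier that comes to 37.0 kcal/mol in electronic energy above the minimum at the reactant end of the path at ωB97M-V/def2-TZVP//B3LYP-D3(BJ)/def2-SVP in the gas phase.

Where does the step lead? The path closes with a reaction energy that comes to 7.2 kcal/mol in electronic energy between the minima at the two ends of the path at B3LYP-D3(BJ)/def2-SVP in the gas phase. The calculation also has a reaction energy that comes to 6.1 kcal/mol in electronic energy between the minima at the two ends of the path at ωB97M-V/def2-TZVP//B3LYP-D3(BJ)/def2-SVP in the gas phase.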